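The forecaster reasoned from the drawn step `C1[CH:7]=[CH:2][CH:8]=[CH:3]1.N#C[C:5]#[C:9]C#N>>N#C[C:5]1=[C:9](C#N)[C@@H:3]2C[C@H:7]1[CH:2]=[CH:8]2` that the two cyano groups on the alkyne would pull its frontier orbital energies down sharply. As drawn, from left to right, this step is a Diels-Alder reaction with an alkyne as the dienophile. Partner A is `[CH:2]1=[CH:7]C[CH:3]=[CH:8]1`, which bears C2, C3, C7 and C8, and partner B is `N#C[C:5]#[C:9]C#N`, which bears C5 and C9. Two bonds form, C7-C5 and C3-C9. C2-C8 rises to a double bond, C7-C2 and C8-C3 drop to single bonds, and C5-C9 goes from triple to double as drawn. C7, C2, C8, C3, C9 and C5 make up a six-membered ring of the product, C5 and C9 each keep their cyano group, and the methylene carbon of partner A becomes the bridge of the bicyclic skeleton.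

The forecaster reasoned that partner B would be an aggressive acceptor. Partner A should be a preorganized diene with its termini held at a short separation. It should therefore suffer little distortion on the way to the transition state. The forecaster expected electron flow from partner A to partner B to lower the barrier considerably. The linear carbons of partner B would have to bend, but the forecaster judged that the two cyano groups would more than compensate. The forecaster argued that the symmetric placement of the cyano groups and the symmetry of partner A would give both forming bonds one length at the transition state. The forecaster pictured both bonds still distant from their final length and the alkyne only modestly bent. A strongly exothermic step of that kind should pass through an early transition state.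

The geometry of the saddle point comes first, and within it the two new bonds. The optimised structure has C7-C5 measuring 2.27 Å at the transition state. The forecast of 2.22 Å for C7-C5 was 0.05 Å too short, which counts as a hit. The other new bond shows C3-C9 measuring 2.27 Å. The forecast of 2.22 Å for C3-C9 was 0.05 Å too short, which counts as a hit. The finished ring has C7-C5 measuring 1.55 Å at the product end of the path and C3-C9 measuring 1.55 Å.

Lengths alone leave open how the electrons are shared out at the saddle point, and the next quantities speak to that. Bond orders are Wiberg bond orders in the IAO basis and charges are IAO charges, at B3LYP-D3(BJ)/def2-SVP. The calculation assigns the new bonds a bond order of 0.29 for C7-C5 at the transition state and a bond order of 0.29 for C3-C9. Within partner B, the central bond has a bond order of 2.18 for C5-C9. Partner A shows a bond order of 1.38 for C2-C8, a bond order of 1.47 for C7-C2 and a bond order of 1.47 for C8-C3. The reacting carbons also carry charges. C7 shows a charge of -0.15 e on C7 at the reactant end of the path, set beside a charge of -0.10 e on C7 at the transition state. C3 shows a charge of -0.15 e on C3 at the reactant end of the path, set beside a charge of -0.10 e on C3 at the transition state. On partner B, C5 has a charge of 0.00 e on C5 at the reactant end of the path, set beside a charge of -0.05 e on C5 at the transition state. Its neighbour C9 has a charge of 0.00 e on C9 at the reactant end of the path, set beside a charge of -0.05 e on C9 at the transition state.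

The course of the path is the next question. The path runs in one stage, and along the path C7-C5 and C3-C9 change together. C7-C5 and C3-C9 are about equally far along at the transition state. On average the two forming bonds stand at 30% of their change in bond order at the transition state, and the blind forecast that the transition state would be early holds: the saddle point is early.

What remains is the energy of the step. Energies are given in electronic energy with zero-point energy at ωB97M-V/def2-TZVP//B3LYP-D3(BJ)/def2-SVP in the gas phase and a barrier is counted from the separated molecules, unless something else is named. The overall step comes with a reaction energy of -40.7 kcal/mol at ωB97M-V/def2-TZVP//B3LYP-D3(BJ)/def2-SVP in the gas phase, in electronic energy with zero-point energy, between the separate, relaxed molecules of the two sides. The cost of reaching the saddle point can be split between the two molecules. The electronic distortion energy of partner A at B3LYP-D3(BJ)/def2-SVP in the gas phase, 13.1 kcal/mol, is smaller than that of partner B, 14.2 kcal/mol. The 13.1 kcal/mol of electronic energy to distort partner A, the 14.2 kcal/mol of electronic energy to distort partner B and the electronic interaction energy of -20.8 kcal/mol between them add up to the barrier of 6.5 kcal/mol in electronic energy above the separated molecules at B3LYP-D3(BJ)/def2-SVP in the gas phase.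

Four continuum treatments of the surroundings come next. The barrier, counted from the separated molecules, falls by 3.0 kcal/mol on the way from the gas phase into a conductor-like polarizable continuum model of acetonitrile, at B3LYP-D3(BJ)/def2-SVP, in electronic energy. The barrier, counted from the separated molecules, falls by 2.3 kcal/mol on the way from the gas phase into the SMD (solvation model based on density) continuum model of acetonitrile, at B3LYP-D3(BJ)/def2-SVP, in electronic energy. The barrier, counted from the separated molecules, falls by 1.6 kcal/mol on the way from the gas phase into a conductor-like polarizable continuum model of toluene, at B3LYP-D3(BJ)/def2-SVP, in electronic energy. The barrier, counted from the separated molecules, moves by 0.3 kcal/mol on the way from the gas phase into the SMD (solvation model based on density) continuum model of toluene, at B3LYP-D3(BJ)/def2-SVP, in electronic energy: the two values count as about the same.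

The last question is the height of the barrier across the methods. One set of structures, the saddle point and the minima on both sides as optimised at B3LYP-D3(BJ)/def2-SVP, gives a barrier in electronic energy with zero-point energy above the separated molecules in the gas phase of 7.8 kcal/mol at B3LYP-D3(BJ)/def2-SVP, 9.1 kcal/mol at M06-2X/6-31G(d), 12.1 kcal/mol at ωB97X-D/6-311+G(d,p), 13.4 kcal/mol at ωB97X-D/def2-TZVP and 11.5 kcal/mol at ωB97M-V/def2-TZVP. The blind forecast of 10.0 kcal/mol for the barrier in electronic energy with zero-point energy above the separated molecules at ωB97M-V/def2-TZVP//B3LYP-D3(BJ)/def2-SVP in the gas phase was 1.5 kcal/mol too low, which counts as a hit.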